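The forecaster reasoned that reactant and product would be one and the same compound. What exactly is drawn? The step as drawn is `CC(=O)O[C:1](=[CH:9]/[CH:5]=[CH2:3])/[CH:7]=[CH:11]\[CH3:6]>>CC(=O)O[C:1](/[CH:9]=[CH:5]\[CH3:3])=[CH:7]/[CH:11]=[CH2:6]`. Stripped of its labels, each side reads `C=C/C=C(\C=C/C)OC(C)=O`. As drawn, from left to right, this step is a [1,7]-sigmatropic hydrogen shift.

What can be read off with certainty? The chain runs C6, C11, C7, C1, C9, C5, C3, seven carbons in all, and the ester group stands on C1, its middle atom. On the left, C6 is a methyl end and C3 a methylene end. H6-C6 breaks and H6-C3 forms. C5-C3, C1-C9 and C11-C7 are drawn double on the left and single on the right; C9-C5, C7-C1 and C6-C11 are drawn the other way round.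

The drawing stops there, and everything beyond it is inference. The forecaster reasoned that the ester group on C1 would make the two halves of the chain equivalent. It concluded that the transition state would lie exactly midway, with H6 equally distant from C3 and C6. The forecaster pictured a hydrogen bridging the two chain ends, with each of its two bonds stretched to one common length. The forecaster assumed that the ester group would stay a spectator. The forecaster thought the chain long enough to reach across in a helical twist, and it reasoned toward its barrier from that.

Each of these claims needs a number of its own. What has to be known about the bond that breaks? Its length at both ends of the stretch is the plain measure. The path starts with H6-C6 at 1.11 Å at the reactant end of the path. The optimised saddle point has H6-C6 at 1.38 Å at the transition state. The forecast of 1.38 Å for H6-C6 was exactly right, which counts as a hit.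

And the bond that forms? The same saddle point carries H6-C3 at 1.37 Å. The forecast of 1.38 Å for H6-C3 was 0.01 Å too long, which counts as a hit. Where the path ends, the optimised structure has H6-C3 at 1.11 Å at the product end of the path.

Lengths alone leave open how much of the bonding has shifted. By bond order is meant the Wiberg bond order in the IAO basis, by charge the IAO charge, at B3LYP-D3(BJ)/def2-SVP. How far have the bonds to H6 come? The saddle point shows a bond order of 0.46 for H6-C3 at the transition state and a bond order of 0.45 for H6-C6. What of the chain between them? The bonds that start double carry a bond order of 1.45 for C11-C7, a bond order of 1.38 for C1-C9 and a bond order of 1.37 for C5-C3. The bonds that start single carry a bond order of 1.37 for C6-C11, a bond order of 1.38 for C7-C1 and a bond order of 1.45 for C9-C5. Expressed as progress, H6-C3 stands at 49% of its change in bond order, and H6-C6 stands at 52% of its change in bond order. The two forming and breaking bonds have made 50% of their change in bond order on average. The blind forecast that the transition state would be central holds: this is a central transition state. Is there any halt along the way? The path has a single stage.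

Where does the charge sit while the hydrogen travels? The migrating atom H6 has a charge of 0.14 e on H6 at the reactant end of the path and a charge of 0.16 e on H6 at the transition state. The atom it leaves, C6, has a charge of -0.39 e on C6 at the reactant end of the path and a charge of -0.34 e on C6 at the transition state. The atom it reaches, C3, has a charge of -0.28 e on C3 at the reactant end of the path and a charge of -0.34 e on C3 at the transition state.

The remaining question is the height of the climb, and any height needs a stated convention. Unless something else is named, an energy here is an electronic energy at ωB97M-V/def2-TZVP on geometries from B3LYP-D3(BJ)/def2-SVP in the gas phase, and a barrier is counted from the reactant at its lowest located minimum. Does a surrounding medium matter to that height? Going from the gas phase to the SMD (solvation model based on density) continuum model of acetonitrile at B3LYP-D3(BJ)/def2-SVP, in electronic energy, moves the barrier, counted from the reactant at its lowest located minimum, by 0.4 kcal/mol, which counts as about the same. Going from the gas phase to the SMD (solvation model based on density) continuum model of toluene at B3LYP-D3(BJ)/def2-SVP, in electronic energy, moves the barrier, counted from the reactant at its lowest located minimum, by 0.1 kcal/mol, which counts as about the same. And how much hangs on the choice of functional and basis set? With the saddle point and the minima on both sides kept as optimised at B3LYP-D3(BJ)/def2-SVP, the barrier in electronic energy above the reactant at its lowest located minimum in the gas phase comes to 21.2 kcal/mol at B3LYP-D3(BJ)/def2-SVP, 23.1 kcal/mol at B3LYP/6-31G(d), 20.5 kcal/mol at PBE0-D3(BJ)/def2-TZVP, 24.4 kcal/mol at ωB97X-D/6-311+G(d,p) and 26.9 kcal/mol at ωB97M-V/def2-TZVP. The blind forecast of 22.0 kcal/mol for the barrier in electronic energy above the reactant at its lowest located minimum at ωB97M-V/def2-TZVP//B3LYP-D3(BJ)/def2-SVP in the gas phase was 4.9 kcal/mol too low.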